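Let us start at the reactant end of the path, with the two partners as drawn: `C1CC1[NH2+:6][BH3-:5].Brc1ccc([N:7]=[CH2:1])cc1>>C1CC1[NH:6][BH2:5].Brc1ccc([NH:7][CH3:1])cc1`. The step drawn here, read from left to right, is a transfer of two hydrogens from an amine borane to an imine.

On the left you have `[BH3-:5][NH2+:6]C1CC1`. Look at its nitrogen, N6: it is bonded to the three-membered carbon ring, to the boron B5 and to two hydrogens, one of them named H6. You will see a formal positive charge on N6 and a formal negative charge on B5. B5 carries three hydrogens, and the one named H5 is the one to watch. The second partner, `[CH2:1]=[N:7]c1ccc(Br)cc1`, has the carbon C1, a methylene end, double-bonded to N7, and N7 is joined to a benzene ring with a bromine at the para position.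

Now read off what must change. H6 has to move from N6 to N7, and H5 has to move from B5 to C1. So two bonds form, H6-N7 and H5-C1, and two break, H6-N6 and B5-H5. C1-N7 drops to a single bond. On the right of the arrow, N6 and B5 each stand one hydrogen short in `[BH2:5][NH:6]C1CC1`, while `[CH3:1][NH:7]c1ccc(Br)cc1` carries the former H6 on N7 and the former H5 on C1, and C1 is a methyl carbon there.

We need two conventions to walk this path. Unless something else is named, an energy here is an electronic energy at B3LYP-D3(BJ)/def2-SVP in the gas phase and a barrier is counted from the complex of the two partners. By bond order is meant the Wiberg bond order in the IAO basis, by charge the IAO charge.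

Now walk with me from the reactant end, and keep your eye on the four bonds around H6 and H5. Where do H6 and H5 stand on the climb? 24% of the way along the stretch of the path in which the bonds change, the electronic energy at B3LYP-D3(BJ)/def2-SVP in the gas phase lies 8.7 kcal/mol above the complex of the two partners; H6-N7 measures 1.67 Å (bond order 0.14), H5-C1 measures 1.76 Å (0.15), H6-N6 measures 1.06 Å (0.74), B5-H5 measures 1.25 Å (0.80).

Where does the transition state lie? The transition state is reached at 46% of the stretch of the path in which the bonds change. How high is it? The calculation gives a barrier of 12.4 kcal/mol above the complex of the two partners, in electronic energy at B3LYP-D3(BJ)/def2-SVP in the gas phase. Beside that stands a barrier of 17.8 kcal/mol above the complex of the two partners, in electronic energy at ωB97M-V/def2-TZVP//B3LYP-D3(BJ)/def2-SVP in the gas phase. How far have the four bonds come there? The four forming and breaking bonds have made 38% of their change in bond order at the transition state, on average: by that measure (under 40% early, over 60% late) it is early; where it lies on the way, in per cent of the stretch, is another measure. The path has a single stage.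

Pick up H6 and H5 again, now between N6 and N7 and between B5 and C1. Where do they stand on the other side of the saddle? 73% of the way along the stretch of the path in which the bonds change, the electronic energy at B3LYP-D3(BJ)/def2-SVP in the gas phase lies 8.1 kcal/mol below the complex of the two partners; H6-N7 measures 1.03 Å (bond order 0.79), H5-C1 measures 1.13 Å (0.80), H6-N6 measures 1.71 Å (0.10), B5-H5 measures 1.68 Å (0.14). From the point at 73% of that stretch the energy has 22.3 kcal/mol yet to fall to the minimum at the product end of the path. The step as a whole has a -30.4 kcal/mol reaction energy between the minima at the two ends of the path, in electronic energy at B3LYP-D3(BJ)/def2-SVP in the gas phase.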